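`O=C(C(F)(F)F)[C:2]#[N+:6][S-:8].CO[C@@H](C)[CH:4]=[O:7]`

Two bonds have to be made, C2-O7 and S8-C4, in `O=C(C(F)(F)F)[C:2]#[N+:6][S-:8].CO[C@@H](C)[CH:4]=[O:7]>>CO[C@@H](C)[C@@H:4]1[S:8][N:6]=[C:2](C(=O)C(F)(F)F)[O:7]1`. O7-C4 drops to a single bond. C2-N6 is drawn triple on the left and double on the right. Take the drawing atom by atom and trust nothing else yet.

One partner is `O=C(C(F)(F)F)[C:2]#[N+:6][S-:8]`. C2 is triply bonded to N6, N6 carries the formal positive charge, and S8, bonded to N6, carries the formal negative charge. C2 also bears a carbonyl group that ends in a trifluoromethyl group. The other partner is `CO[C@@H](C)[CH:4]=[O:7]`. C4 is an aldehyde carbon, double-bonded to O7 and joined to a stereocentre that bears a methoxy group and a methyl group.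

Now the right-hand side, `CO[C@@H](C)[C@@H:4]1[S:8][N:6]=[C:2](C(=O)C(F)(F)F)[O:7]1`. Walk round it: O7 is bonded to C2, C2 to N6, N6 to S8, S8 to C4 and C4 back to O7. That walk closes a ring of five atoms. S8 ends up bonded to N6 and to C4, O7 to C2 and to C4. C2 keeps its carbonyl group outside the ring, and the drawing shows formal charges on neither N6 nor S8. C4 keeps its hydrogen and the stereocentre beside it.

As drawn, from left to right, this step is a 1,3-dipolar cycloaddition of a nitrile sulfide to a carbonyl group.

A drawing gives no distance and no energy; both have to come from the calculation. Barriers are counted from the complex of the two partners; unless something else is named they are given in electronic energy, in the gas phase, at B3LYP-D3(BJ)/def2-SVP. By bond order is meant the Wiberg bond order in the IAO basis.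

How far is C2 from O7, and S8 from C4, and what bond order does each pair show? 2% into the stretch of the path in which the bonds change, the electronic energy at B3LYP-D3(BJ)/def2-SVP in the gas phase stands at 3.6 kcal/mol above the complex of the two partners; C2-O7 is 2.48 Å long (bond order 0.04), S8-C4 is 2.95 Å long (0.08).

Where on the path does the transition state lie? The transition state comes at 47% of the stretch of the path in which the bonds change.

How high does it stand? The calculation finds a barrier of 9.4 kcal/mol in electronic energy above the complex of the two partners at B3LYP-D3(BJ)/def2-SVP in the gas phase. Beside it stands a barrier of 10.5 kcal/mol in electronic energy above the complex of the two partners at ωB97M-V/def2-TZVP//B3LYP-D3(BJ)/def2-SVP in the gas phase.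

What share of the change in C2-O7 and S8-C4 has been made at that saddle point? The two forming bonds have made 31% of their change in bond order at the transition state, on average: by that measure (under 40% early, over 60% late) it is early; where it lies on the way, in per cent of the stretch, is another measure. Along the path the bonds change in one stage.

What do C2-O7 and S8-C4 show at the midpoint of the stretch? 50% into the stretch of the path in which the bonds change, the electronic energy at B3LYP-D3(BJ)/def2-SVP in the gas phase stands at 9.3 kcal/mol above the complex of the two partners; C2-O7 is 1.94 Å long (bond order 0.34), S8-C4 is 2.55 Å long (0.36).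

The point at 50% of that stretch is not the path's end: its energy stands 36.1 kcal/mol above the minimum at the product end of the path. The calculation gives a reaction energy in electronic energy between the minima at the two ends of the path at B3LYP-D3(BJ)/def2-SVP in the gas phase that comes to -26.8 kcal/mol. This step's reaction energy is better taken from ωB97M-V/def2-TZVP, which on the same geometries gives -37.9 kcal/mol.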